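The reaction as drawn is `CC(C)[C:1]([C:10](C)=[O:5])=[C:7]=[O:8].FC(F)(F)[CH:3]=[O:4]>>CC(C)[C:1]1=[C:10](C)[O:5][C@@H:3](C(F)(F)F)[O:4][C:7]1=[O:8]`. In the aldehyde, C3 carries a trifluoromethyl group and one hydrogen and is double-bonded to O4. In the other partner, C1 carries an isopropyl group and stands between two further carbons: C10, which bears a methyl group and the carbonyl oxygen O5, and C7, the ketene carbon, which bears O8. Two bonds must form, O5-C3 and C7-O4. The product as drawn holds a six-membered ring.

The step drawn here, read from left to right, is a [4+2] cycloaddition of an alpha-oxoketene with a carbonyl compound to a 1,3-dioxin-4-one.

The forecaster reasoned that the trifluoromethyl group would make C3 highly electron-poor and that O5 would attack it readily. The forecaster expected C7 to be well matched to O4. It reasoned that an electronic energy would carry no entropic cost for the bimolecular encounter. It also reasoned that a cumulated ketene and an aldehyde pi bond would be traded for two new sigma bonds to oxygen. The loss of the ketene unit was expected to be quite exothermic.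

From here on, energies are given in electronic energy at ωB97M-V/def2-TZVP//B3LYP-D3(BJ)/def2-SVP in the gas phase, unless something else is named, and a barrier is counted from the separated molecules. The calculation finds a barrier in electronic energy above the separated molecules at ωB97M-V/def2-TZVP//B3LYP-D3(BJ)/def2-SVP in the gas phase that comes to 4.6 kcal/mol. The blind forecast of 12.0 kcal/mol for the barrier in electronic energy above the separated molecules at ωB97M-V/def2-TZVP//B3LYP-D3(BJ)/def2-SVP in the gas phase lies 7.4 kcal/mol over the calculated value.

The same saddle point can be described in other kinds of energy. With the zero-point energy included, it carries a barrier in electronic energy with zero-point energy above the separated molecules at ωB97M-V/def2-TZVP//B3LYP-D3(BJ)/def2-SVP in the gas phase that comes to 6.5 kcal/mol. Enthalpy gives a barrier in enthalpy above the separated molecules at ωB97M-V/def2-TZVP//B3LYP-D3(BJ)/def2-SVP in the gas phase that comes to 5.6 kcal/mol.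

The next quantity is the one that enters the rate of a step: the thermodynamic cost of reaching the saddle point from the starting point of the count. The harmonic treatment gives a barrier in free energy (harmonic, 1 atm) above the separated molecules at ωB97M-V/def2-TZVP//B3LYP-D3(BJ)/def2-SVP in the gas phase that comes to 20.9 kcal/mol. Treating the low modes after Grimme gives a barrier in free energy (low modes after Grimme, 1 atm) above the separated molecules at ωB97M-V/def2-TZVP//B3LYP-D3(BJ)/def2-SVP in the gas phase that comes to 21.3 kcal/mol. The standard state comes next, and the harmonic treatment now stands at a barrier in free energy (harmonic, 1 M) above the separated molecules at ωB97M-V/def2-TZVP//B3LYP-D3(BJ)/def2-SVP in the gas phase that comes to 19.0 kcal/mol. The low modes after Grimme, in that same standard state, give a barrier in free energy (low modes after Grimme, 1 M) above the separated molecules at ωB97M-V/def2-TZVP//B3LYP-D3(BJ)/def2-SVP in the gas phase that comes to 19.4 kcal/mol.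

All of these values count from the separated molecules. The path itself starts at a minimum, and that minimum is a zero of its own. From it the calculation reports a barrier in electronic energy above the complex of the two partners at ωB97M-V/def2-TZVP//B3LYP-D3(BJ)/def2-SVP in the gas phase that comes to 8.7 kcal/mol. In free energy, the same zero yields a barrier in free energy (harmonic, 1 M) above the complex of the two partners at ωB97M-V/def2-TZVP//B3LYP-D3(BJ)/def2-SVP in the gas phase that comes to 12.0 kcal/mol.

The step leads to the dioxinone ring. The path closes with a reaction energy of -28.9 kcal/mol in electronic energy between the minima at the two ends of the path at ωB97M-V/def2-TZVP//B3LYP-D3(BJ)/def2-SVP in the gas phase. The same path also carries a reaction energy of -29.2 kcal/mol in electronic energy between the minima at the two ends of the path at B3LYP-D3(BJ)/def2-SVP in the gas phase. The two sides stand at a reaction energy of -32.9 kcal/mol in electronic energy between the separate, relaxed molecules of the two sides at ωB97M-V/def2-TZVP//B3LYP-D3(BJ)/def2-SVP in the gas phase. The blind forecast of -30.0 kcal/mol for the reaction energy in electronic energy between the separate, relaxed molecules of the two sides at ωB97M-V/def2-TZVP//B3LYP-D3(BJ)/def2-SVP in the gas phase lies 2.9 kcal/mol over the calculated value.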